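I start with the ring. `CC(C)C[C:4]1=[CH:9][CH2:6][C:2](C)=[CH:11][CH2:10]1` is a ring of six atoms. The isobutyl group sits on C4 and the methyl group sits on C2. C4 is doubly bonded to C9, and C2 is doubly bonded to C11. That leaves C6 and C10 as the two saturated ring carbons. C6 has C2 and C9 as neighbours, so the carbon with the methyl group stands next to it. C10 has C4 and C11 as neighbours, so the carbon with the isobutyl group stands next to it. Going round the ring, two atoms lie between C6 and C10 on either side. Each of these two carbons carries two hydrogens, and I name one of each pair: H6 on C6 and H10 on C10.

The whole step is drawn as `CC(C)C[C:4]1=[CH:9][CH2:6][C:2](C)=[CH:11][CH2:10]1>>CC(C)C[c:4]1[cH:10][cH:11][c:2](C)[cH:6][cH:9]1.[H][H]`. As drawn, from left to right, this step is a loss of dihydrogen from a cyclohexa-1,4-diene to an arene.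

I read the changes off the drawing. H10-C10 breaks. C6-H6 breaks. H10-H6 forms, and that new bond makes the second product, `[H][H]`. The ring of `Cc1ccc(CC(C)C)cc1` keeps its isobutyl group and its methyl group. What I need now is how those three bonds move and what the step costs. I fix my terms. The level is B3LYP-D3(BJ)/def2-SVP in the gas phase and the energies are given in electronic energy, unless something else is named; a barrier is counted from the minimum at the reactant end of the path. Bond orders are Wiberg bond orders in the IAO basis and charges are IAO charges.

I take the two breaking bonds now. Do H10-C10 and C6-H6 change together, or one after the other? Along the path H10-C10 and C6-H6 change together. Along the path the bonds change in one stage.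

Now I walk along the path. I keep my eye on H6 and H10, and on the carbons C6 and C10 that hold them. 26% into the stretch of the path in which the bonds change, the electronic energy at B3LYP-D3(BJ)/def2-SVP in the gas phase stands at 43.6 kcal/mol above the minimum at the reactant end of the path; H10-H6 is 1.18 Å long (bond order 0.26), H10-C10 is 1.40 Å long (0.62), C6-H6 is 1.40 Å long (0.62).

Where does the transition state lie? The transition state comes at 35% of the stretch of the path in which the bonds change. I need its height next. The climb to that saddle point comes out as a barrier of 46.4 kcal/mol in electronic energy above the minimum at the reactant end of the path at B3LYP-D3(BJ)/def2-SVP in the gas phase. Beside it I set a barrier of 50.3 kcal/mol in electronic energy above the minimum at the reactant end of the path at ωB97M-V/def2-TZVP//B3LYP-D3(BJ)/def2-SVP in the gas phase.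

How do the two breaking bonds stand at that point? At the transition state, H10-C10 and C6-H6 are about equally far along. And how far have all three bonds come in bond order? The three forming and breaking bonds have made 48% of their change in bond order at the transition state, on average: by that measure (under 40% early, over 60% late) it is central; where it lies on the way, in per cent of the stretch, is another measure.

I go on along the path. I stay with H10-H6, and with the carbons C10 and C6. 95% into the stretch of the path in which the bonds change, the electronic energy at B3LYP-D3(BJ)/def2-SVP in the gas phase stands at 22.8 kcal/mol above the minimum at the reactant end of the path; H10-H6 is 0.77 Å long (bond order 0.93), H10-C10 is 2.10 Å long (0.05), C6-H6 is 2.10 Å long (0.05). At 95% of that stretch the path is not yet at its end: the energy there lies 24.0 kcal/mol above the minimum at the product end of the path. The step as a whole has a reaction energy in electronic energy between the minima at the two ends of the path at B3LYP-D3(BJ)/def2-SVP in the gas phase that comes to -1.2 kcal/mol.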